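Follow the reaction `C/[CH:8]=[N+:6](/C)[O-:1].C[C:9](CO)=[CH2:5]>>C[C@@H:8]1[N:6](C)[O:1][C@@:9](C)(CO)[CH2:5]1` along its path from the reactant end to the product end, and state where the transition state lies and how high the barrier stands.

The reactant end holds two molecules, `C/[CH:8]=[N+:6](/C)[O-:1]` and `C[C:9](CO)=[CH2:5]`. In the left-hand molecule, C8 carries a methyl group and one hydrogen and is doubly bonded to N6. N6 carries a methyl group and the formal positive charge, and O1, bonded to N6, carries the formal negative charge. In the right-hand molecule, C5 is a methylene end doubly bonded to C9, and C9 carries a methyl group and a hydroxymethyl group. The chain O1, N6, C8 has O1 and C8 as its two ends, and the double bond has C5 and C9 as its two ends.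

As drawn, from left to right, this step is a 1,3-dipolar cycloaddition of a nitrone to an alkene.

The drawing pairs these ends: C8 goes to C5, and O1 goes to C9. Two bonds form, C8-C5 and O1-C9. C8-N6 drops to a single bond, and C5-C9 drops to a single bond. N6 keeps its bonds to O1 and to its methyl group, and both formal charges are gone in the product `C[C@H:8]1[CH2:5][C@:9](C)(CO)[O:1][N:6]1C`. That product holds a five-membered ring. Going round it, the atoms are O1, C9, C5, C8 and N6. The transition state of this path has the exo shape, with the methyl group as the reference group.

Two conventions apply from here on. Unless something else is named, an energy here is an electronic energy at B3LYP-D3(BJ)/def2-SVP in the gas phase and a barrier is counted from the complex of the two partners. Charges are IAO charges and bond orders are Wiberg bond orders in the IAO basis.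

The atom pairs to watch are C8 with C5 and O1 with C9, and once 1% of the stretch of the path in which the bonds change lies behind, the electronic energy at B3LYP-D3(BJ)/def2-SVP in the gas phase has come to 7.1 kcal/mol above the complex of the two partners; C8-C5 measures 2.69 Å (bond order 0.06), O1-C9 measures 2.62 Å (0.05).

Where on the path does the transition state lie? The transition state is reached at 45% of the stretch of the path in which the bonds change.

How high does it stand? The calculation gives a barrier that comes to 18.0 kcal/mol in electronic energy above the complex of the two partners at B3LYP-D3(BJ)/def2-SVP in the gas phase, and alongside it a barrier that comes to 21.2 kcal/mol in electronic energy above the complex of the two partners at ωB97M-V/def2-TZVP//B3LYP-D3(BJ)/def2-SVP in the gas phase.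

How far have the two forming bonds changed at that saddle point? At the transition state the two forming bonds stand, on average, at 39% of their change in bond order; under 40% counts as early and over 60% as late, so it is early; the per cent of the stretch measures something else, the place on the way. Along the path the bonds change in one stage.

The bonds to read next are C8-C5 and O1-C9, and once 97% of the stretch of the path in which the bonds change lies behind, the electronic energy at B3LYP-D3(BJ)/def2-SVP in the gas phase has come to 9.8 kcal/mol below the complex of the two partners; C8-C5 measures 1.57 Å (bond order 0.95), O1-C9 measures 1.63 Å (0.80).

From the point at 97% of that stretch the energy has 6.8 kcal/mol yet to fall to the minimum at the product end of the path. The step has a reaction energy that comes to -16.6 kcal/mol in electronic energy between the minima at the two ends of the path at B3LYP-D3(BJ)/def2-SVP in the gas phase.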